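Which bonds have to be made and broken in `[CH:3]#[N+:6][NH-:7].CS(=O)(=O)[C:1](C)=[CH2:8]>>CS(=O)(=O)[C@@:1]1(C)[CH:3]=[N:6][NH:7][CH2:8]1`? Two bonds form, C3-C1 and N7-C8. No bond drawn on the left is lost outright. C3-N6 drops to a double bond, and C1-C8 drops to a single bond. N6-N7 is drawn as a single bond on both sides of the arrow.

What are the two molecules that meet here? One of them, `[CH:3]#[N+:6][NH-:7]`, is an open chain of three heavy atoms, C3, N6 and N7. C3 is triple-bonded to N6, which carries a formal positive charge. N7 is singly bonded to N6 and carries a formal negative charge. The other molecule, `CS(=O)(=O)[C:1](C)=[CH2:8]`, is an alkene, and its double bond joins C1 to C8.

The step drawn here, read from left to right, is a 1,3-dipolar cycloaddition of a nitrile imine to an alkene.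

What does this step bear at its reacting atoms? The chain end C3 carries one hydrogen, and so does N7 at the opposite end. N6, the middle atom, carries no hydrogen and no other group. On the alkene, the two carbons differ. C8 is a methylene end with two hydrogens and no other group. C1 carries two substituents, a methyl group and a methylsulfonyl group, and the sulfur of that group is bonded directly to C1. That sulfur also holds two oxygens and a methyl group of its own.

What comes out of the step? The product `CS(=O)(=O)[C@@:1]1(C)[CH:3]=[N:6][NH:7][CH2:8]1` is a five-membered ring, and going round it one meets C1, C3, N6, N7 and C8. C3 keeps its hydrogen and is now double-bonded to N6. N7 keeps its hydrogen, and the formal charges of the chain are gone. C8 is now a ring methylene between N7 and C1. C1 has four different neighbours: its methyl group, its methylsulfonyl group, C3 and C8. It is drawn with one defined configuration.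

Which atoms take part at the saddle point? There the reacting atoms C1, C3, N6, N7 and C8 form a ring of five atoms, closed by the two forming bonds C3-C1 and N7-C8.

Energies are electronic, at B3LYP-D3(BJ)/def2-SVP in the gas phase, counted from the complex of the two partners; how far a bond has come means the share made of its change in Wiberg bond order between the path's two ends. 9.4 kcal/mol is the barrier, -51.6 kcal/mol the reaction energy. The saddle point in numbers: C3-C1 2.35 Å (bond order 0.24) and N7-C8 2.29 Å (bond order 0.28).

The 273 steps of its class, computed alike, have a median of 23% for how far the two forming bonds have come at the saddle point, and eight of ten lie between 19% and 26%; here it is 25% on the mean: this step lies at the upper edge of that span, within a point of its end. Cut in two at their median reaction energy, -56.0 kcal/mol, these steps part so: the more downhill half has its saddle points at a median of 22%, the other half at 25%: in this class the bonds have come less far at the saddle points of the more downhill steps; this step is of the less downhill half. Its class beside two others computed alike, in the order of their median reaction energies; each gives that median and the median of how far the bonds have come at the saddle points: this step's class, 273 steps: -56.0 kcal/mol, 23%; a 1,3-dipolar cycloaddition of a sulfine (a thiocarbonyl oxide) to an alkene, 299 steps: -30.6 kcal/mol, 37%; a [2+2] cycloreversion of a cyclobutanone to a ketene and an alkene, 32 steps: +22.7 kcal/mol, 52%. In this step's class the bonds have come within 4 points of the class's median in eight of ten or more of the steps: so much to allow for on a next step of the class; less far the more downhill that next step is. At the more reliable ωB97M-V/def2-TZVP the median reaction energy for the 1,3-dipolar cycloaddition of a sulfine to an alkene would be about -27 kcal/mol in place of -30.6 kcal/mol.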